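The reaction as drawn is `C[C:9]1=[C:4](c2ccc(Cl)cc2)[O:1][C:3](=[O:10])[C:5]1=[O:8]>>C[C:9]([C:4](c1ccc(Cl)cc1)=[O:1])=[C:5]=[O:8].[C-:3]#[O+:10]`, and on the reactant side a methyl group sits on C9 and a para-chlorophenyl group on C4, the two carbons of the ring double bond. The step drawn here, read from left to right, is a loss of carbon monoxide from a furan-2,3-dione to an alpha-oxoketene. The reactant `C[C:9]1=[C:4](c2ccc(Cl)cc2)[O:1][C:3](=[O:10])[C:5]1=[O:8]` is a five-membered ring of four carbons and one oxygen, with O1 as the ring oxygen between C4 and C3. C3, bonded to O1 and double-bonded to O10, is the carbonyl carbon of a cyclic ester. C5, bonded to C3 and C9 and double-bonded to O8, is a ketone carbon, and the two carbonyl groups are adjacent. The product side holds two separate molecules. One is `[C-:3]#[O+:10]`, carbon monoxide, made up of C3 and O10 alone. The other is the open-chain `C[C:9](=[C:5]=[O:8])[C:4](=[O:1])c1ccc(Cl)cc1`, in which C9 bears the methyl group and is linked to both C4 and C5. Two bonds break, O1-C3 and C3-C5, which are the two ring bonds at C3. No bond forms between atoms that were unbonded in the reactant. C3-O10, a double bond in the ring, is drawn as a triple bond in carbon monoxide. O1 ends up bonded to C4 alone, and O1-C4 rises to a double bond, which makes C4 a ketone carbon bearing the aryl group. C9-C4 drops to a single bond. C5-C9 rises to a double bond, and C5 is the ketene carbon, with double bonds to C9 and O8. Electronic energies in the gas phase are used throughout; by reaction energy is meant the difference between the separate, relaxed molecules of the two sides; both levels are run on one set of geometries, from B3LYP-D3(BJ)/def2-SVP. From B3LYP-D3(BJ)/def2-SVP to ωB97M-V/def2-TZVP this step's reaction energy goes from 25.1 kcal/mol to 16.5 kcal/mol, a shift of -8.6 kcal/mol. Over 350 counted steps of this class, the same change of level shifts the reaction energy by -8.0 kcal/mol in the median, by -8.7 kcal/mol to -6.3 kcal/mol in eight of ten; among those counted, this step lies inside that span. On a further step of the class, the reaction energy at ωB97M-V/def2-TZVP is estimated as the one at B3LYP-D3(BJ)/def2-SVP less 8.0 kcal/mol, give or take 1.7 kcal/mol (how far that span reaches from its median); what the margin covers is the shift's spread among the counted steps, not the error of either level. On this step: 25.1 kcal/mol less 8.0 kcal/mol gives 17.1 kcal/mol; the calculation at ωB97M-V/def2-TZVP has 16.5 kcal/mol, 0.6 kcal/mol away, inside the margin.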